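`CCC[C:6](=[CH2:4])[CH2:1][B-:3](F)(F)[N+:8](C)=[CH2:7]`

A: Start with the ring of six reacting atoms, C4, C6, C1, B3, N8 and C7, in the reaction `CCC[C:6](=[CH2:4])[CH2:1][B-:3](F)(F)[N+:8](C)=[CH2:7]>>CCC[C:6]([CH2:4][CH2:7][N:8](C)[B:3](F)F)=[CH2:1]`.

B: Is that ring closed in the reactant?

A: The drawing has a chain. C4 and C7 stand at its two ends, and C6, C1, B3 and N8 lie between them. C4-C7 forms and closes the ring, and C1-B3 breaks and opens it at another place.

B: What else has to change in the drawing?

A: C4-C6 drops to a single bond, C6-C1 rises to a double bond, and N8-C7 drops to a single bond.

The step drawn here, read from left to right, is a transfer of the allyl group from boron to the imine carbon within the adduct of an allylborane with an imine, over a ring of six, giving an aminoborane.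

B: What sits on the reacting atoms?

A: C4 and C7 are methylene ends, and C1 is a methylene group. C6 carries the propyl group. B3 carries two fluorines and a formal negative charge, while N8 carries a methyl group and a formal positive charge.

B: So three things stay open. How far apart are the atoms at the saddle point, which of the two bonds has come further, and how high is the climb?

A: Take the geometry. The optimised saddle point has its six atoms in a chair, with 2.11 Å for C4-C7 and 1.77 Å for C1-B3 at the transition state. At the ends of the path the calculation has C4-C7 at 1.55 Å at the product end of the path and C1-B3 at 1.64 Å at the reactant end of the path.

B: And in terms of bond order?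

A: The bond orders are of Wiberg's kind, in the IAO basis and the charges are IAO charges, at B3LYP-D3(BJ)/def2-SVP. C4-C7 has made 40% of its change in bond order at the transition state, and C1-B3 has made 24% of its change in bond order. C4-C7 is further along than C1-B3 at the transition state.

B: Does the path run through any halt along the way?

A: The path has a single stage, and along the path C4-C7 changes before C1-B3.

B: Where on that path does the saddle point lie?

A: On average the two forming and breaking bonds stand at 32% of their change in bond order at the transition state, and this is an early transition state.

B: What do the other ring bonds look like there?

A: The three carbons C4, C6 and C1 show a bond order of 1.24 for C6-C1 at the transition state and a bond order of 1.46 for C4-C6. Across the ring stand a bond order of 1.43 for N8-C7 and a bond order of 0.83 for B3-N8.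

B: Now the energy. How high is the climb?

A: Here the level is ωB97M-V/def2-TZVP//B3LYP-D3(BJ)/def2-SVP in the gas phase, energies are told in electronic energy with zero-point energy and a barrier is measured from the reactant at its lowest located minimum, save where something else is named. The step needs a barrier that comes to 6.7 kcal/mol in electronic energy with zero-point energy above the reactant at its lowest located minimum at ωB97M-V/def2-TZVP//B3LYP-D3(BJ)/def2-SVP in the gas phase.

B: And where does it end?

A: The path ends at `C=C(CCC)CCN(C)B(F)F`, with a -22.9 kcal/mol reaction energy in electronic energy with zero-point energy between the reactant and the product, each at its lowest located minimum at ωB97M-V/def2-TZVP//B3LYP-D3(BJ)/def2-SVP in the gas phase.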